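`C[CH2:4][OH:3].COC(=O)OC[C:6](C)=[O:5]>>C[CH:4]=[O:3].COC(=O)OC[C@H:6](C)[OH:5]`

`C[CH2:4][OH:3].C[C:6](CC1CCC1)=[O:5]>>C[CH:4]=[O:3].C[C@H:6](CC1CCC1)[OH:5]`

The two reactions shown share their class: either one, taken from left to right as drawn, is an uncatalysed transfer of two hydrogens from an alcohol to a carbonyl group.

The single change between the two structures is one group: the methoxycarbonyloxy member carries a methoxycarbonyloxy group where the cyclobutyl member carries a cyclobutyl group. In both members the left-hand side holds ethanol, with O3 as its hydroxyl oxygen on C4, and a ketone whose carbonyl carbon C6 is double-bonded to O5 and bears a methyl group and a methylene carbon. The right-hand side holds acetaldehyde, with C4 and O3 as its carbonyl atoms, and a secondary alcohol with O5 as its hydroxyl oxygen on C6. The right-hand side has two bonds that the left-hand side lacks, H4-C6 and H3-O5. Two bonds of the left-hand side are gone, H4-C4 and O3-H3. C4-O3 rises to a double bond, and C6-O5 drops to a single bond. C6 is a stereocentre on the right-hand side, drawn with one configuration. On each side the changed group is bonded to the methylene carbon, so one carbon atom separates the group from C6.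

Both reaction energies are defined alike: the difference between the separate, relaxed molecules of the two sides, with the left-hand side subtracted; the reaction energies compared are electronic ones, from the single level B3LYP-D3(BJ)/def2-SVP; reaction energies are ranked with their signs, the more negative being the lower, and not ranked at 1.0 kcal/mol or less apart; structures are not part of the comparison: reactants and products are the gas-phase ones in both media. In the gas phase, -1.1 kcal/mol is computed as the reaction energy of the methoxycarbonyloxy member, 3.5 kcal/mol as that of the cyclobutyl member: the methoxycarbonyloxy member is lower in reaction energy by 4.6 kcal/mol. In a conductor-like polarizable continuum model of toluene the methoxycarbonyloxy member shows a reaction energy of -0.6 kcal/mol, the cyclobutyl member one of 3.7 kcal/mol, so that the methoxycarbonyloxy member lies 4.3 kcal/mol lower. The difference, the cyclobutyl member's reaction energy less the methoxycarbonyloxy member's, is what a formal exchange would cost or give: the cyclobutyl member's reaction forwards together with the methoxycarbonyloxy member's backwards. Putting the conductor-like model of toluene in place of the gas phase shifts the methoxycarbonyloxy member's reaction energy by +0.5 kcal/mol and the cyclobutyl member's by +0.2 kcal/mol: the difference goes from +4.6 kcal/mol to +4.3 kcal/mol, a change of 0.3 kcal/mol. From 215 reactions of this class 242 pairs were formed and counted: a pair's difference changes by a median of 0.3 kcal/mol, against 0.5 kcal/mol for a reaction energy alone, both as sizes; in eight pairs out of ten the change is 0.6 kcal/mol or less; ranking is possible in the gas phase for 153 pairs: in the conductor-like model of toluene the ranking comes out the same in 146, opposite in none, too close to call in 7; this pair was itself counted. For one more pair from the class, estimate the difference in the conductor-like model of toluene by the one in the gas phase; eight times out of ten the two lie within 0.6 kcal/mol; the lower member stays the lower in 146 of 153 pairs that can be ranked; one reaction energy alone shifts by 0.5 kcal/mol in the median, more than the 0.3 kcal/mol of a difference but short of double; whether the continuum model is right in itself, these counts do not say. The rule, applied to this pair, misses by 0.3 kcal/mol, within the 0.6 kcal/mol allowed; the ranking is the same both times: the methoxycarbonyloxy member lies lower in the gas phase and in the conductor-like model of toluene.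

How often such an estimate holds was counted on some computed cases of the class; for further cases it may hold less often.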